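`[CH:1]#[N+:9][CH2-:7].COC[C:6]#[CH:4]>>COC[C:6]1=[CH:4][CH2:7][N:9]=[CH:1]1`

`[CH:1]#[N+:9][CH2-:7].O=[N+]([O-])c1ccc([C:6]#[CH:4])cc1>>O=[N+]([O-])c1ccc([C:6]2=[CH:4][CH2:7][N:9]=[CH:1]2)cc1`

The two reactions shown share their class: either one, taken from left to right as drawn, is a 1,3-dipolar cycloaddition of a nitrile ylide to an alkyne.

Both reactions have the same nitrile ylide on the left-hand side: C1 is triply bonded to N9, and N9 is bonded to the methylene carbon C7, with a formal positive charge on N9 and a formal negative charge on C7. The second molecule on that side is a terminal alkyne with its hydrogen on C4. The right-hand side of each reaction is one molecule with a five-membered ring of C1, C6, C4, C7 and N9. The new bonds are two, C1-C6 and C7-C4. C6-C4, triple on the left-hand side, is double on the right-hand side, and the carbon-nitrogen triple bond at C1 is a double bond there. The formal charges on N9 and C7 are gone. The methoxymethyl member and the 4-nitrophenyl member differ in one group, and on both sides of each reaction it sits directly on C6, an atom whose bonds change: an alkyne carbon on the left-hand side, a ring atom bonded to C1 and C4 on the right-hand side. In the methoxymethyl member a methylene carbon joins C6, and an oxygen on that carbon carries a methyl group. In the 4-nitrophenyl member a benzene ring joins C6 through one ring carbon, and the nitro group stands on the ring carbon opposite, further off.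

Both reaction energies are defined alike: the difference between the separate, relaxed molecules of the two sides, with the left-hand side subtracted; the four reaction energies are electronic energies, computed at B3LYP-D3(BJ)/def2-SVP; a difference of 1.0 kcal/mol or less is too close to call; above that, the lower reaction energy is the more negative or less positive one; structures are not part of the comparison: reactants and products are the gas-phase ones in both media.

The methoxymethyl member's reaction energy in the gas phase amounts to -93.7 kcal/mol, the 4-nitrophenyl member's to -92.3 kcal/mol: a difference of 1.4 kcal/mol, and the methoxymethyl member lies lower.

Taken in a conductor-like polarizable continuum model of acetonitrile, the reaction energy is -92.5 kcal/mol in the methoxymethyl member's case and -92.2 kcal/mol in the 4-nitrophenyl member's, 0.3 kcal/mol from each other: no lower member is named.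

On paper, the 4-nitrophenyl member's reaction forwards and the methoxymethyl member's backwards add up to an exchange, whose energy is the 4-nitrophenyl member's reaction energy less the methoxymethyl member's.

Between the gas phase and the conductor-like model of acetonitrile the shifts in reaction energy are +1.2 kcal/mol for the methoxymethyl member, +0.1 kcal/mol for the 4-nitrophenyl member; with its sign, the difference is +1.4 kcal/mol before and +0.3 kcal/mol after the change, 1.1 kcal/mol apart.

In this class, where 330 pairs of 305 reactions are counted, a pair's difference changes by a median of 0.3 kcal/mol, against 1.0 kcal/mol for a reaction energy alone, both as sizes; in eight pairs out of ten the change is 0.6 kcal/mol or less; a lower member can be named in the gas phase in 193 pairs: in the conductor-like model of acetonitrile the same member is lower in 177, the other in none, and the call is too close in 16; this pair was itself counted for the class.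

On a further pair from this class, carry the difference in the gas phase over unchanged; eight times out of ten the difference in the conductor-like model of acetonitrile lies within 0.6 kcal/mol of that; the ranking is kept in 177 of 193 ranked pairs; for a single reaction energy the median shift is 1.0 kcal/mol: at least twice a difference's 0.3 kcal/mol; whether the continuum model is right in itself, these counts do not say.

In this pair the difference changes by 1.1 kcal/mol, outside the rule's 0.6 kcal/mol; the methoxymethyl member lies lower in the gas phase, while in the conductor-like model of acetonitrile no lower member can be named.

How often such an estimate holds was counted on some computed cases of the class; for further cases it may hold less often.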